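The groups on and next to the reacting atoms can be read from the drawing: `[CH:9]#[N+:7][CH2-:4].CO/[CH:3]=[CH:2]/C#N>>CO[C@H:3]1[CH2:4][N:7]=[CH:9][C@@H:2]1C#N`. The step drawn here, read from left to right, is a 1,3-dipolar cycloaddition of a nitrile ylide to an alkene. The ylide `[CH:9]#[N+:7][CH2-:4]` is a chain of three heavy atoms and carries no substituent beyond hydrogen: C9 bears one hydrogen, C4 bears two, and N7 stands between them. C9 is joined to N7 by a triple bond, and N7 is joined to C4 by a single bond. N7 is drawn with a positive formal charge and C4 with a negative one, and the molecule as a whole is neutral. The alkene `CO/[CH:3]=[CH:2]/C#N` has its double bond between C2 and C3, with one hydrogen on each of these carbons. C3 bears the methoxy group through its oxygen, and C2 bears the cyano group through the nitrile carbon. These two groups stand trans across the double bond as drawn. The labels pair the ends of the two molecules: C9, the end of the ylide with one hydrogen, meets C2, the carbon with the cyano group, and C4, the methylene end, meets C3, the carbon with the methoxy group. C9-C2 forms, and C4-C3 forms. In the same step, C2-C3 drops to a single bond. The triple bond of the cyano group and the bonds of the methoxy group stand unchanged on both sides of the arrow. New in the product `CO[C@H:3]1[CH2:4][N:7]=[CH:9][C@@H:2]1C#N` is a five-membered ring of C2, C3, C4, N7 and C9, with no formal charge on any atom and a double bond between N7 and C9. C2 and C3, which bear the cyano and methoxy groups, are now stereocentres as drawn.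

B3LYP-D3(BJ)/def2-SVP for energies, geometries and harmonic frequencies alike, ideal gases at 298.15 K and 1 atm each; in this class two molecules meet at the saddle point, and barriers count from the separated molecules. Added here are the changes in zero-point energy and thermal enthalpy and the entropy term, which is minus the temperature times the change in entropy. In electronic energy 7.4 kcal/mol, in free energy 19.5 kcal/mol: this reaction's correction comes to +12.1 kcal/mol. By itself the entropy term is +11.8 kcal/mol: two molecules that moved freely are one unit at the saddle point, and that motion is now vibration. Over 104 counted reactions of the class: a median of +13.2 kcal/mol, +12.6 kcal/mol to +13.8 kcal/mol for four in five; here it lies under that range. For a further reaction of the class: its electronic barrier plus 13.2 kcal/mol, margin 0.6 kcal/mol: enough in at least four of five counted reactions. This reaction's own sum, 20.6 kcal/mol, misses the computed 19.5 kcal/mol by 1.1 kcal/mol: outside the margin.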